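Groups on the reacting atoms, read off the drawing `[H]/N=[C:1](/C/[CH:6]=[N:3]/O)[NH2:2]>>[H]/N=[C:1]1/C[C@H:6]([NH2:2])[N:3]1O`: C1 carries the amino nitrogen N2 and an imine nitrogen with its hydrogen, C6 carries one hydrogen and stands double-bonded to N3, and N3 carries a hydroxy group. What changes in this step is this: two carbon-nitrogen bonds form, a carbon-nitrogen bond breaks and a carbon-nitrogen double bond becomes a single bond; the class of this step holds steps that start from one molecule, taken from a public data set and computed anew, that share one pattern of such changes with it. For the class it counts which bonds change and which of them share an atom, nothing else in the molecule; no member has more than 10 non-hydrogen atoms. The reactant is one open chain, and a methylene group links C1 to C6. Four atoms carry the bond changes: C1, N2, C6 and N3. C1-N2 breaks and N2-C6 forms, which takes the amino nitrogen off C1 and onto C6. C1-N3 forms as a new bond between the imine-bearing carbon and the nitrogen with the hydroxy group. C6-N3 drops to a single bond. At the saddle point the reacting atoms form a ring of four atoms. The product holds a new four-membered ring of C1, the methylene carbon, C6 and N3. In it C1 bears the imine nitrogen, C6 bears one hydrogen and the amino group and is a stereocentre, and N3 bears the hydroxy group. One level throughout, B3LYP-D3(BJ)/def2-SVP, gas phase, geometries and harmonic frequencies included; in this class one molecule passes through the saddle point; each barrier is taken from the minimum at the reactant end of the path. The energy that vibrations keep at absolute zero, the zero-point energy, differs between starting point and saddle point: that difference is added to the electronic barrier. This step's barrier: 82.1 kcal/mol in electronic energy, 80.6 kcal/mol with zero-point energy; the correction is -1.5 kcal/mol. Over 97 counted steps of the class: a median correction of -1.9 kcal/mol, -3.4 kcal/mol to -1.0 kcal/mol for four in five; this step's correction lies inside that range. With only the electronic barrier of a further step in hand: take off 1.9 kcal/mol, keep 1.5 kcal/mol as margin; at least four of five counted steps lay inside. Here: 82.1 kcal/mol less 1.9 kcal/mol leaves 80.2 kcal/mol, against 80.6 kcal/mol computed: 0.4 kcal/mol apart, inside the margin.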